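Here is the reaction as drawn, and you can start with the groups on its reacting atoms: `C[N+:5](C)([CH2:4][CH3:8])[CH-:2][c:9]1ccccc1Cl>>[CH2:8]=[CH2:4].C[N:5](C)[CH2:2][c:9]1ccccc1Cl`.

The step drawn here, read from left to right, is an alpha',beta elimination of a free ammonium ylide over five centres, the ylide carbon taking the beta hydrogen, giving an alkene and a tertiary amine.

What is the reactant? It is an ammonium ylide: N5 bears a formal positive charge and carries two methyl groups, an ethyl group made of C4 and C8, and the ylide carbon C2. What sits on C2 beside N5? C2 bears a formal negative charge and one hydrogen, and it is bonded to C9, a carbon of a benzene ring. The ring carbon next to C9 bears a chlorine atom. Where is H8? It sits on C8, the methyl end of the ethyl group. Which bonds change? H8 passes from C8 to C2: H8-C8 breaks and H8-C2 forms. C4-N5 breaks as well, and C8-C4 rises to a double bond. The five centres are therefore H8, C2, N5, C4 and C8. What comes out? You get two molecules: ethene, made of C4 and C8, and the amine, with N5 and C2 both free of formal charge and H8 as the second hydrogen on C2.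

Barriers are told in electronic energy, at B3LYP-D3(BJ)/def2-SVP; the structures are the gas-phase ones throughout, and a solvent model is laid on them in single-point calculations; as its zero a barrier has the reactant at its lowest located minimum. For this step the calculation gives a barrier of 9.9 kcal/mol in the gas phase and of 14.3 kcal/mol in a conductor-like polarizable continuum model of toluene: the change of medium shifts the barrier by +4.4 kcal/mol. Taking the 35 counted steps of the class together, the median shift of the barrier is +3.4 kcal/mol; eight of ten lie between +2.4 kcal/mol and +4.3 kcal/mol; this step belongs to those counted and lies above that span. Turning to a further step of this class, the barrier in the gas phase plus 3.4 kcal/mol serves as the estimate of the one in the conductor-like model of toluene; the margin that goes with the estimate is 1.0 kcal/mol (so far does the span reach from its median); the margin is on the shift alone, not on how true the continuum model is. Worked through for this step, 9.9 kcal/mol plus 3.4 kcal/mol equals 13.3 kcal/mol, beside 14.3 kcal/mol computed in the conductor-like model of toluene, so that 1.0 kcal/mol lies between the two, inside the margin; with nothing added the gap would be 4.4 kcal/mol; the margin goes by the span's longer side, so a step past the end that lies nearer the median may still be inside it. B3LYP-D3(BJ)/def2-SVP puts this step's gas-phase barrier too low: on the same geometries ωB97M-V/def2-TZVP gives 19.8 kcal/mol.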